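Start with the groups, read off the drawing: `O=[N+]([O-])/[CH:2]=[CH:3]/[CH:1]=[CH:8]\[CH:7]=[C:4]=O>>O=[N+]([O-])[C@H:2]1[C:4](=O)[CH:7]=[CH:8][CH:1]=[CH:3]1`. The nitro group sits on C2, at one end of the open carbon chain, and C2 carries one hydrogen besides. The nitro nitrogen is drawn with a positive formal charge and one of its oxygens with a negative one, and the molecule as a whole is neutral. The other end of the chain is C4, the ketene carbon, double-bonded to C7 on one side and to its oxygen on the other, with no hydrogen of its own. The two atoms that have to meet are thus an alkene carbon bearing the nitro group and a ketene carbon. Next to C2 stands C3, and next to C4 stands C7, each with one hydrogen and no other group. C1 and C8, in the middle of the chain, also bear one hydrogen each. The double bond C1-C8 is drawn cis, with C3 and C7 on the same side. The double bond C2-C3 is drawn trans, with the nitro group and C1 on opposite sides.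

The step drawn here, read from left to right, is a six-electron ring closure of a dienylketene to a cyclohexa-2,4-dienone.

Walk the chain in order: C2, C3, C1, C8, C7, C4. The new bond is C4-C2, and it joins the two ends of the chain, giving the product its six-membered ring. No bond breaks, and reactant and product are isomers: no atom is lost or gained. Each of the other five ring bonds changes order. C3-C2 drops to a single bond, C1-C3 rises to a double bond, C8-C1 drops to a single bond, C7-C8 rises to a double bond, and C4-C7 drops to a single bond.

Now the product as drawn. C4 is a ring ketone carbon, keeping its oxygen, with C2 and C7 as its ring neighbours. The nitro group therefore stands on the ring carbon right next to the carbonyl group. C2 has four different neighbours, namely the nitro group, its hydrogen, C3 and C4, and it is drawn as a stereocentre. The ring keeps two double bonds, C7-C8 and C1-C3, and these run in a row from the carbon beside the carbonyl group round to C3, the neighbour of C2.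

How far a bond has come means the share that it has made of its change in Wiberg bond order between the path's two ends; energies are electronic, at B3LYP-D3(BJ)/def2-SVP, in the gas phase, counted from the minimum at the reactant end of the path. The step has a barrier of 6.9 kcal/mol and a reaction energy of -20.2 kcal/mol. At the saddle point C4-C2 measures 2.25 Å (bond order 0.25).

26%: so far the forming bond has come at the saddle point; over 94 steps of the class, computed alike, the median is 28%, and the middle eight tenths run from 25% to 29%: this step lies at the lower edge of that span, within a point of its end. These steps split at their median reaction energy, -28.2 kcal/mol: the more downhill half has its saddle points at a median of 27%, the other half at 28%: within a point of each other: in this class the two halves do not part; this step is of the less downhill half. Beside two other classes computed alike, from the most downhill on, each with its median reaction energy and the median of how far the bonds have come at its saddle points: 258 steps of the kind a 1,3-dipolar cycloaddition of an azomethine ylide to an alkene: -43.0 kcal/mol, 27%; this step's own class, 94 steps: -28.2 kcal/mol, 28%; 54 steps of the kind an ester pyrolysis (syn elimination of an acid from a carboxylic or carbonic ester): +9.6 kcal/mol, 53%. In this step's class the bonds have come within 3 points of the class's median in eight of ten or more of the steps: so much to allow for on a next step of the class.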